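Start with what you can read off the drawing, the groups on and next to the reacting atoms: `CC(C)/[CH:8]=[S+:7]/[O-:9].COC[C:5](C)=[CH2:6]>>COC[C@:5]1(C)[O:9][S:7][C@@H:8](C(C)C)[CH2:6]1`. The step drawn here, read from left to right, is a 1,3-dipolar cycloaddition of a sulfine (a thiocarbonyl oxide) to an alkene.

What is the sulfine here? It is a chain of carbon C8, sulfur S7 and oxygen O9. C8 carries one hydrogen and an isopropyl group, and a double bond joins it to S7. S7 has a positive formal charge and bears O9, which has a negative formal charge.

What about the alkene? Its double bond runs between C5 and C6. C6 is a bare methylene end with two hydrogens. C5 carries a methyl group and a methoxymethyl group, so this carbon has no hydrogen, and both substituents of the alkene stand on it.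

Which atoms meet? Read the labels across the arrow. C8 of the sulfine binds C6 of the alkene: the bond C8-C6 forms. O9 binds C5: the bond O9-C5 forms. Two bonds form, then. C8-S7 drops to a single bond, and C6-C5 drops to a single bond.

What do you have on the right? You have a five-membered ring of C5, O9, S7, C8 and C6, with both formal charges gone. S7 now bears O9 and C8 alone. C8 keeps its hydrogen and isopropyl group, C5 keeps its methyl and methoxymethyl groups, and both carbons are stereocentres as drawn. Does anything leave? Nothing does: every atom of both molecules stands in the product.

On geometries from B3LYP-D3(BJ)/def2-SVP throughout: electronic energies in the gas phase, with barriers from the separated molecules. Between M06-2X/def2-TZVP and ωB97M-V/def2-TZVP this step's barrier moves by +0.3 kcal/mol: from 17.2 kcal/mol to 17.5 kcal/mol. For that change the class's median is +0.3 kcal/mol over 423 steps computed alike; eight of ten lie between -0.3 kcal/mol and +0.8 kcal/mol; this step lies inside that span. The class's median move, +0.3 kcal/mol, is small: what counts on a next step of this class computed alike is the allowance: the barrier at M06-2X/def2-TZVP with the median added came within 0.6 kcal/mol of the barrier at ωB97M-V/def2-TZVP in eight of ten or more of these steps. Held against this step: the sum, 17.5 kcal/mol, lies 0.0 kcal/mol from the barrier at ωB97M-V/def2-TZVP, 17.5 kcal/mol: inside the allowance.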